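`C/[CH:2]=[CH:9]/[CH:4]=[CH:3]/C#N.N#C[C:8]#[CH:5]`

The ring in which the bonds change at the saddle point holds six reacting atoms, C2, C9, C4, C3, C5 and C8, and they come from the two molecules of this reaction: `C/[CH:2]=[CH:9]/[CH:4]=[CH:3]/C#N.N#C[C:8]#[CH:5]>>C[C@H:2]1[CH:9]=[CH:4][C@@H:3](C#N)[CH:5]=[C:8]1C#N`. As drawn, from left to right, this step is a Diels-Alder reaction with an alkyne as the dienophile. The diene `C/[CH:2]=[CH:9]/[CH:4]=[CH:3]/C#N` is an open carbon chain whose four reacting atoms run C2, C9, C4, C3, with double bonds C2-C9 and C4-C3 joined by the single bond C9-C4. C2, one end of the diene, carries a methyl group and one hydrogen atom. C3, the other end, carries a cyano group and one hydrogen atom. The inner atoms C9 and C4 each carry one hydrogen atom. The dienophile `N#C[C:8]#[CH:5]` has three carbon atoms in all: its triple bond C8-C5 bears a cyano group on C8 and one hydrogen atom on C5. Two bonds form, each between an end of the diene and a carbon of the alkyne. C2-C8 is a new bond from the methyl-bearing end to the cyano-bearing alkyne carbon, and C3-C5 is a new bond from the cyano-bearing end to the alkyne carbon that carries hydrogen. Within the diene, C2-C9 drops to a single bond, C4-C3 drops to a single bond, and C9-C4 rises to a double bond. In the alkyne, C8-C5 drops to a double bond. The methyl group and both cyano groups stay on their carbon atoms, and each cyano group keeps its carbon-nitrogen triple bond as drawn. The product `C[C@H:2]1[CH:9]=[CH:4][C@@H:3](C#N)[CH:5]=[C:8]1C#N` is a six-membered carbon ring closed by the two new bonds. C2 and C3 are its two saturated ring atoms and separate its two double bonds; each is a stereocentre as drawn, with the methyl group on C2 and a cyano group on C3, and the other cyano group stands on the alkene carbon C8, next to C2. B3LYP-D3(BJ)/def2-SVP for energies, geometries and harmonic frequencies alike, ideal gases at 298.15 K and 1 atm each; in this class two molecules meet at the saddle point, and barriers count from the separated molecules. A Gibbs free energy of activation adds to the electronic barrier the changes in zero-point energy, thermal enthalpy and, times minus the temperature, entropy. A correction of +12.6 kcal/mol leads from 14.1 kcal/mol in electronic energy to 26.7 kcal/mol in free energy. By itself the entropy term is +12.5 kcal/mol: two molecules that moved freely are one unit at the saddle point, and that motion is now vibration. Four in five of 78 counted reactions of the class show a correction from +11.3 kcal/mol to +12.6 kcal/mol, median +12.2 kcal/mol; here it lies at the upper end of that range. Among these reactions a correction of +12.2 kcal/mol brought the electronic barrier to the one in free energy, within a margin of 0.9 kcal/mol, in at least four cases in five. This reaction's own sum, 26.3 kcal/mol, misses the computed 26.7 kcal/mol by 0.4 kcal/mol: inside the margin.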